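Bonds to make and break in `C[C:9]1(C)[CH:5]=[CH:6][CH:1]=[C:2](c2ccc([N+](=O)[O-])cc2)[S:8]1>>C[C:9](C)=[CH:5]/[CH:6]=[CH:1]\[C:2](c1ccc([N+](=O)[O-])cc1)=[S:8]`: S8-C9 has to break, and no new bond joins two atoms that start apart.

The step drawn here, read from left to right, is a six-electron ring opening of a 2H-thiopyran, in which the bond from sulfur to the saturated ring carbon breaks, to an open-chain thiocarbonyl compound with a cis middle double bond.

The reactant is a six-membered ring of five carbons and one sulfur, read round as S8, C2, C1, C6, C5, C9 and back to S8. S8 carries two single bonds, one to C2 and one to C9. C9 is the saturated ring carbon: besides its ring bonds to S8 and C5, it bears two methyl groups. C2 is one end of the C1-C2 double bond, and outside the ring it bears a para-nitrophenyl group, whose nitro group is drawn with a positive nitrogen and a negative oxygen in a neutral molecule. C1, C6 and C5 bear one hydrogen each, and C5-C6 is the other ring double bond.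

With S8-C9 broken, the ring is gone and its six atoms make up an open chain, with S8 at one end and C9 at the other. S8-C2 rises to a double bond, and S8 is now a terminal sulfur bonded to C2 alone. C9-C5 rises to a double bond, and C9 now bears that double bond and the two methyl groups. C6-C1 rises to a double bond in the middle of the chain. C5-C6 drops to a single bond, and C1-C2 drops to a single bond.

In this class one molecule passes through the saddle point; its barriers here are measured from the reactant at its lowest located minimum, at B3LYP-D3(BJ)/def2-SVP, on that level's own geometries and harmonic frequencies, the gas ideal at 1 atm, 298.15 K.

To reach a free energy of activation the electronic barrier is corrected for zero-point energy, for thermal enthalpy and, through minus the temperature times its change, for entropy.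

The electronic barrier of this step, 23.6 kcal/mol, becomes 22.3 kcal/mol in free energy: the correction amounts to -1.3 kcal/mol.

53 of this class's steps give a median correction of -1.6 kcal/mol; their middle four fifths span -2.2 kcal/mol to -1.4 kcal/mol; the step told here lies over that range.

For a further step of the class: its electronic barrier less 1.6 kcal/mol, margin 0.6 kcal/mol: enough in at least four of five counted steps.

What the median correction gives here, 22.0 kcal/mol, misses the computed 22.3 kcal/mol by 0.3 kcal/mol: inside the margin; the margin is the longer of that range's two sides from the median, so a step beyond the end nearer the median can still lie inside it. On the same geometries the more reliable ωB97M-V/def2-TZVP gives this step an electronic barrier of 31.2 kcal/mol.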